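Question: In the reaction `O=[C:4]=[NH:1].C=[C:8]=[N:5][NH2:6]>>[H]/[N:6]=[N:5]/[C:8](=C)[C:4](=O)[NH2:1]`, does the charge of the central carbon of the cumulated carbon chain change toward negative on the way to the transition state by a larger amount than that of any other reacting atom?

Answer: One partner is isocyanic acid, a cumulated unit of nitrogen, carbon and oxygen. The other is a ketenimine whose nitrogen bears an amino group. As drawn, C4-C8 forms, N1-H6 forms and N6-H6 breaks, and the product is an acrylamide with a diazene group on its inner alkene carbon. In the calculation, where the path begins, the two partners lie side by side in one complex.

Atom by atom, the IAO charge, at B3LYP-D3(BJ)/def2-SVP, in e at the reactant end of the path, then at the transition state, then at the product end: C4 0.53, 0.45, 0.41; N1 -0.49, -0.57, -0.48; H6 0.24, 0.27, 0.27; N6 -0.40, -0.27, -0.29; N5 -0.14, -0.06, -0.11; C8 0.13, 0.02, 0.03.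

C8 is the central carbon of the ketenimine, placed between the terminal methylene group and the imine nitrogen; among the named atoms C8 has become more negative by 0.11 e on the way to the transition state, more than any other. N6 is the amino nitrogen, bonded to the imine nitrogen and to the hydrogen that is passed on; the largest shift toward positive charge among the named atoms on the way to the transition state is N6's: 0.13 e.

The Wiberg bond orders (IAO basis, at B3LYP-D3(BJ)/def2-SVP) of the bonds that change, again at the reactant end of the path, the transition state and the product end: C4-C8 0.00, 0.41, 0.94; N1-H6 0.03, 0.14, 0.82; N6-H6 0.88, 0.75, 0.08; C4-N1 1.94, 1.66, 1.27; N5-N6 1.08, 1.39, 1.86; C8-N5 1.98, 1.53, 1.10.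

C4-C8 joins the isocyanate carbon to the ketenimine carbon, and N1-H6 ties the migrating hydrogen to the isocyanate nitrogen; of the bonds that form or break, C4-C8, which forms, has come furthest at the transition state, 44% of its change in bond order, and N1-H6, which forms, least, 13%. The synchronicity at the transition state is 0.59: it is counted only over the bonds that form or break (C4-C8, N1-H6 and N6-H6), not over those that only change their order, and 1 would mean that all of them have gone through the same share of their change in bond order. Reactant end of the path, transition state, product end: in that order, the sum of the Wiberg orders of the changing bonds that end at one atom: C8 (C4-C8 and C8-N5): 1.98, 1.94, 2.04, the transition state's neither the lowest nor the highest of the three by as much as 0.10; N6 (N6-H6 and N5-N6): 1.96, 2.14, 1.94, the transition state's the highest of the three.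

The reacting atoms, from the isocyanate carbon round to the migrating hydrogen, form a ring of six atoms at the transition state, and for it the calculation finds a barrier in electronic energy above the separated molecules at ωB97M-V/def2-TZVP//B3LYP-D3(BJ)/def2-SVP in the gas phase that comes to 26.0 kcal/mol.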